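Two carbon-nitrogen bonds have to be made from the azide `C[N:2]=[N+:9]=[N-:8]` and the alkyne `CC(=O)OCC[C:4]#[CH:5]`. N2, which carries the methyl group, and N8, the bare end of the azide, each have to bond to one of the alkyne carbons: C4, which carries the chain with the ester group, or C5, which carries a hydrogen. Nothing has to break outright: N2-N9, N9-N8 and C4-C5 all stay in place as links of the new five-membered ring.

As a synthetic chemist I see a fork here, with two ways to pair the ends and two different ring isomers at the end of them. On the path named substituted carbon at terminal nitrogen, N2-C5 and N8-C4 form, as drawn in `C[N:2]=[N+:9]=[N-:8].CC(=O)OCC[C:4]#[CH:5]>>CC(=O)OCC[c:4]1[n:8][n:9][n:2](C)[cH:5]1`. In that ring, C5 stands between the carbon with the chain and the nitrogen with the methyl group. On the path named substituted carbon at substituted nitrogen, N2-C4 and N8-C5 form, as drawn in `C[N:2]=[N+:9]=[N-:8].CC(=O)OCC[C:4]#[CH:5]>>CC(=O)OCC[c:4]1[n:2](C)[n:9][n:8][cH:5]1`. In that ring, the chain and the methyl group stand on neighbouring ring atoms.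

The same atoms take part each time, and only the pairing differs. That leaves some plain questions. How far have the two new bonds come at each transition state, and is one of them out in front? How high is each barrier? Do the charges on the reacting atoms differ between the two pairings? And do the two ring isomers differ in energy?

In both cases the reacting atoms at the transition state form a ring of five atoms. To follow the new bonds and the charges, one convention is needed: bond orders are Wiberg bond orders in the IAO basis and charges are IAO charges, at B3LYP-D3(BJ)/def2-SVP.

Start with the substituted carbon at terminal nitrogen path. Here N2-C5 has covered 25% of the way to its product bond order at the transition state of the substituted carbon at terminal nitrogen path, and N8-C4 has covered 22% of the way to its product bond order. Is one of the two out in front? In the calculation, N2-C5 and N8-C4 are about equally far along at the transition state of the substituted carbon at terminal nitrogen path.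

Now turn to the substituted carbon at substituted nitrogen path. There N2-C4 has covered 21% of the way to its product bond order at the transition state of the substituted carbon at substituted nitrogen path, and N8-C5 has covered 24% of the way to its product bond order. The same question applies to this pair, and the optimised structure answers it: N8-C5 and N2-C4 are about equally far along at the transition state of the substituted carbon at substituted nitrogen path.

Where does this put the saddle points on the way from the two molecules to the ring? The transition state is early in both paths.

Next comes the question I care about most when planning a ring synthesis: how high are the two passes? For all the energies from here on, unless the sentence names something else, read every energy as electronic energy at ωB97M-V/def2-TZVP on geometries from B3LYP-D3(BJ)/def2-SVP in the gas phase and every barrier as measured from the separated molecules. Both paths start from the same two molecules. In the calculation, going from the substituted carbon at substituted nitrogen path to the substituted carbon at terminal nitrogen path raises the barrier in electronic energy above the separated molecules at ωB97M-V/def2-TZVP//B3LYP-D3(BJ)/def2-SVP in the gas phase by 1.4 kcal/mol, from 17.6 kcal/mol to 19.0 kcal/mol. On those figures, the substituted carbon at substituted nitrogen path is favoured over the substituted carbon at terminal nitrogen path, of the paths computed.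

Where do the two transition states differ, atom by atom? Take the bare end of the azide: the charge on N8 at the transition state of the substituted carbon at substituted nitrogen path, -0.17 e, and that at the transition state of the substituted carbon at terminal nitrogen path, -0.17 e, are about the same. The nitrogen with the methyl group shows -0.21 e on N2 at the transition state of the substituted carbon at substituted nitrogen path and -0.19 e on N2 at the transition state of the substituted carbon at terminal nitrogen path. The carbon with the chain shows -0.01 e on C4 at the transition state of the substituted carbon at substituted nitrogen path and -0.05 e on C4 at the transition state of the substituted carbon at terminal nitrogen path. The carbon with the hydrogen shows -0.23 e on C5 at the transition state of the substituted carbon at substituted nitrogen path and -0.21 e on C5 at the transition state of the substituted carbon at terminal nitrogen path.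

What about the two ring isomers themselves? The reaction energy in electronic energy between the separate, relaxed molecules of the two sides at ωB97M-V/def2-TZVP//B3LYP-D3(BJ)/def2-SVP in the gas phase on the substituted carbon at substituted nitrogen path, -76.5 kcal/mol, and that on the substituted carbon at terminal nitrogen path, -75.9 kcal/mol, are about the same.

And how far does the gap between the barriers hang on the method? The barrier in electronic energy above the separated molecules at B3LYP-D3(BJ)/def2-SVP in the gas phase on the substituted carbon at substituted nitrogen path, 10.8 kcal/mol, is lower than that on the substituted carbon at terminal nitrogen path, 12.9 kcal/mol.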